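Start with what sits at the reacting atoms in `CC[C:7]([CH-:4][N+:10](C)(C)[CH2:1][CH:3]=[CH2:8])=[O:6]>>CC[C:7]([C@H:4]([CH2:8][CH:3]=[CH2:1])[N:10](C)C)=[O:6]`: C4 is a carbanion carbon with one hydrogen, flanked by the positively charged nitrogen N10 and the ketone carbon C7, which holds O6 and an ethyl group.

The step drawn here, read from left to right, is a [2,3]-sigmatropic rearrangement of an allylic sulfonium or ammonium ylide.

Note to self: keep the allyl labels straight. N10 carries two methyl groups, C4 and the allyl chain. That chain starts at C1, the methylene attached to N10, and runs through C3, which bears one hydrogen, to C8, the terminal methylene end. As drawn, the double bond of the chain lies between C3 and C8. The reactant is one neutral molecule with its two opposite formal charges on the adjacent atoms C4 and N10.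

In this step, C8-C4 forms and C1-N10 breaks. C8-C3 drops to a single bond, and C3-C1 rises to a double bond. The product carries no formal charges: N10 is a tertiary amine nitrogen, C4 is a stereocentre bearing hydrogen, N10, C7 and C8, and C1 is now the terminal alkene carbon.

Both barriers count from the reactant at its lowest located minimum, at B3LYP-D3(BJ)/def2-SVP in the gas phase, with geometries and harmonic frequencies of that level; in this class one molecule passes through the saddle point.

At absolute zero the vibrations still hold energy, the zero-point energy; its change up to the saddle point corrects the electronic barrier.

The electronic barrier of this step, 8.6 kcal/mol, becomes 7.2 kcal/mol with zero-point energy: the correction amounts to -1.4 kcal/mol.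

67 of this class's steps give a median correction of -0.9 kcal/mol; their middle four fifths span -1.5 kcal/mol to -0.6 kcal/mol; the step told here lies inside that range.

The electronic barrier of a further step, lowered by 0.9 kcal/mol, estimates the barrier with zero-point energy; the margin, 0.6 kcal/mol, was enough for at least four in five counted steps.

Here: 8.6 kcal/mol less 0.9 kcal/mol leaves 7.7 kcal/mol, against 7.2 kcal/mol computed: 0.5 kcal/mol apart, inside the margin. This step's electronic barrier is better taken from ωB97M-V/def2-TZVP, which on the same geometries gives 18.0 kcal/mol.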